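Note to self, the step as drawn: `c1(C)ccc(C(=O)Oc2c(Br)[c:9](c(cc2C)C(=O)C(C)C)[O-:6])cc1.c1c([CH2:7][Br:5])ccc(c1)F>>c1(C(Oc2c([c:9]([O:6][CH2:7]c3ccc(cc3)F)c(C(=O)C(C)C)cc2C)Br)=O)ccc(cc1)C.[Br-:5]`.

First thought on seeing the structures: the forecaster pictured O6 attacking C7 from the side opposite Br5, with inversion at C7.

What happens here is a displacement of halide from an alkyl halide by an aryloxide.

Reading the drawing myself: in the substrate O6 bears the negative charge and is bonded to ring carbon C9. The two ring neighbours of C9 carry the ketone and a bromine. That ring bromine is a different atom from Br5 and is present in the product too. In the fluorobenzyl bromide, C7 carries Br5 and the fluorinated ring. O6-C7 forms, C7-Br5 breaks, and Br5 leaves as bromide.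

The forecaster judged the oxygen a poor nucleophile for an aryloxide. It reasoned that the charge would spread into the neighbouring ketone carbonyl. It expected the ring bromine and the ester oxygen substituent to weaken the oxygen further. The forecaster argued that a stabilised oxygen anion should give much less driving force than a simple one, since bromide is also a very stable anion. The forecaster concluded that the barrier should be higher than for an unsubstituted aryloxide. The forecaster pictured a five-coordinate C7 at the saddle point, with the ring sharing the charge. The forecaster expected a weak nucleophile to leave O6-C7 long there, compared with the bond in the product. It also expected C7-Br5 to be stretched from its length in the reactant.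

Now the calculation.

Both geometries and energies come from a neural network potential, OrbMol v2.

Gas-phase electronic energy is meant, counted from the two partners' complex, unless noted.

The height of the step comes out as a barrier that comes to 18.9 kcal/mol. The barrier belongs to a single starting conformer.

The blind guess of 16.0 kcal/mol for the barrier lies 2.9 kcal/mol under the calculated value.

Next, the bonds around the reacting atoms. Bond orders (Wiberg) and charges were taken from GFN2-xTB.

The computed structure has O6-C7 with a bond order of 0.36 at the saddle point, C7-Br5 with a bond order of 0.38 and C9-O6 with a bond order of 1.29.

For the two partners, the substrate has given up charge at the saddle point, and the fluorobenzyl bromide has taken up charge at the saddle point.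

Now the lengths, beginning with the new bond. The product has an O6-C7 distance of 1.46 Å at the end of the path, and the saddle point shows O6-C7 measuring 1.96 Å at the saddle.

The forecast of 2.02 Å for O6-C7 is 0.06 Å longer than the calculated value.

The bond to the leaving bromine remains. The reactant side has C7-Br5 of length 1.98 Å at the start of the path, and the saddle point shows a C7-Br5 separation of 2.62 Å in the transition structure.

The guess of 2.40 Å for C7-Br5 is 0.22 Å shorter than the calculated value. The potential imitates ωB97M-V/def2-TZVPD.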